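In `C[CH:7]=[C:4]=O.CC(C)(C)OC[CH:1]=[O:2]>>CC(C)(C)OC[C@@H:1]1[C@H:7](C)[C:4](=O)[O:2]1`, C7 of the left-hand molecule bears a methyl group and one hydrogen, and C1 of the right-hand molecule bears one hydrogen and a methylene group that leads through an ether oxygen to a tert-butyl group. The step drawn here, read from left to right, is a [2+2] cycloaddition of a ketene with a carbonyl compound to a beta-lactone. The ketene is methylketene, `C[CH:7]=[C:4]=O`: C7 is double-bonded to C4, and C4 is double-bonded to its own oxygen and carries no hydrogen. The carbonyl compound is tert-butoxyacetaldehyde, `CC(C)(C)OC[CH:1]=[O:2]`, an aldehyde with a double bond between C1 and O2. The product side holds one molecule, `CC(C)(C)OC[C@@H:1]1[C@H:7](C)[C:4](=O)[O:2]1`. Its ring has four members, three carbons and one oxygen. Two bonds are new: C7-C1 forms between the methyl-bearing ketene carbon and the aldehyde carbon, and C4-O2 forms between the other ketene carbon and the aldehyde oxygen. No atom pair loses its bond entirely: C7-C4 drops to a single bond, and C1-O2 drops to a single bond. C4 is the carbonyl carbon of the lactone, with O2 as its ring oxygen. C1 and C7 each carry four different substituents and are drawn with a defined configuration. Each reaction energy is taken between the separate, relaxed molecules of the two sides; the comparison is of electronic energies in the gas phase; the geometries come from B3LYP-D3(BJ)/def2-SVP and stay the same at both levels. The reaction energy of this step is -35.8 kcal/mol at B3LYP-D3(BJ)/def2-SVP, -29.4 kcal/mol at B3LYP-D3(BJ)/def2-TZVP: a shift of +6.4 kcal/mol. For this class (383 counted steps), the median shift is +6.3 kcal/mol, with eight of ten between +5.4 kcal/mol and +7.4 kcal/mol; among those counted, this step lies inside that span. On a further step of the class, add 6.3 kcal/mol to the value at B3LYP-D3(BJ)/def2-SVP, and the result estimates its reaction energy at B3LYP-D3(BJ)/def2-TZVP; the margin is 1.1 kcal/mol, that span's farthest reach from its median; that margin is on the change of level alone. Applied to this step, the rule turns -35.8 kcal/mol into -29.5 kcal/mol (plus 6.3 kcal/mol); the value computed at B3LYP-D3(BJ)/def2-TZVP is -29.4 kcal/mol, 0.1 kcal/mol away, inside the margin.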